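I start with the drawings. The ring is `Cl[c:5]1[cH:4][cH:8][cH:3]o1`, five atoms, one of them oxygen. C5 and C3 flank that oxygen. C5 carries the chlorine, C3 a hydrogen. C4 and C8 sit between them. The other molecule is `[CH2:2]=[CH:6]C(=O)C(F)(F)F`. C2 is a methylene end. C6 bears the carbonyl group, and beyond the carbonyl stands the trifluoromethyl group.

What has to happen? C5-C6 forms. C3-C2 forms. C4-C8 rises to a double bond. C6-C2 drops to a single bond. The product is `O=C([C@H]1C[C@H]2C=C[C@]1(Cl)O2)C(F)(F)F`, a bicycle with the ring oxygen as its bridge. At the saddle point the reacting atoms make a ring of six, endo, with the enone s-cis.

A forecaster who saw only the structures went on from here. The forecaster reasoned that the trifluoromethyl ketone pulls electron density from the alkene and should make the addition easy. It reasoned that the chlorine on C5 would help carry positive charge building up there. The forecaster thought that the five-membered ring would give up a special stabilisation on adding, so it expected only a mild release of energy. The forecaster judged that the same loss would keep the climb from being a small one.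

Now I need an energy, and a convention for it: what follows is electronic energy at ωB97M-V/def2-TZVP on geometries from B3LYP-D3(BJ)/def2-SVP in the gas phase wherever nothing else is named, with each barrier counted from the separated molecules. For the climb I then get a barrier of 11.9 kcal/mol in electronic energy above the separated molecules at ωB97M-V/def2-TZVP//B3LYP-D3(BJ)/def2-SVP in the gas phase. The blind forecast of 14.0 kcal/mol for the barrier in electronic energy above the separated molecules at ωB97M-V/def2-TZVP//B3LYP-D3(BJ)/def2-SVP in the gas phase lies 2.1 kcal/mol over the calculated value. On the product side: the blind forecast of -13.0 kcal/mol for the reaction energy in electronic energy between the separate, relaxed molecules of the two sides at ωB97M-V/def2-TZVP//B3LYP-D3(BJ)/def2-SVP in the gas phase lies 2.9 kcal/mol over the calculated value.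

That was one zero. The two molecules can also meet in a complex, and from that starting point the same saddle point has a barrier of 17.4 kcal/mol in electronic energy above the complex of the two partners at ωB97M-V/def2-TZVP//B3LYP-D3(BJ)/def2-SVP in the gas phase. At the level of the geometries, counted from the complex of the two partners the barrier in electronic energy at B3LYP-D3(BJ)/def2-SVP in the gas phase is 8.1 kcal/mol higher than counted from the separated molecules. One caution: in a basis of this size each partner borrows the other's basis functions once the two are close, which lowers the complex and the transition state by a few kcal/mol against the separated molecules (basis-set superposition).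

Next I keep the geometries and change the level. Side by side, the barrier in electronic energy above the separated molecules in the gas phase, always with the saddle point and the minima on both sides as optimised at B3LYP-D3(BJ)/def2-SVP, comes to 5.6 kcal/mol at B3LYP-D3(BJ)/def2-SVP, 8.9 kcal/mol at M06-2X/6-311+G(d,p), 3.3 kcal/mol at PBE0-D3(BJ)/def2-SVP, 6.2 kcal/mol at PBE0-D3(BJ)/def2-TZVP and 11.9 kcal/mol at ωB97M-V/def2-TZVP. Against the geometry's own level I go one by one. In electronic energy in the gas phase, the change from B3LYP-D3(BJ)/def2-SVP to M06-2X/6-311+G(d,p)//B3LYP-D3(BJ)/def2-SVP raises the barrier, counted from the separated molecules, by 3.3 kcal/mol. In electronic energy in the gas phase, the change from B3LYP-D3(BJ)/def2-SVP to PBE0-D3(BJ)/def2-SVP//B3LYP-D3(BJ)/def2-SVP lowers the barrier, counted from the separated molecules, by 2.2 kcal/mol. In electronic energy in the gas phase, the change from B3LYP-D3(BJ)/def2-SVP to PBE0-D3(BJ)/def2-TZVP//B3LYP-D3(BJ)/def2-SVP moves the barrier, counted from the separated molecules, by 0.6 kcal/mol, which counts as about the same.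

The medium remains. Going from the gas phase to a conductor-like polarizable continuum model of toluene at B3LYP-D3(BJ)/def2-SVP, in electronic energy, moves the barrier, counted from the separated molecules, by 0.6 kcal/mol, which counts as about the same. Going from the gas phase to the SMD (solvation model based on density) continuum model of toluene at B3LYP-D3(BJ)/def2-SVP, in electronic energy, moves the barrier, counted from the separated molecules, by 0.7 kcal/mol, which counts as about the same. Then acetonitrile: going from the gas phase to a conductor-like polarizable continuum model of acetonitrile at B3LYP-D3(BJ)/def2-SVP, in electronic energy, lowers the barrier, counted from the separated molecules, by 1.2 kcal/mol. Going from the gas phase to the SMD (solvation model based on density) continuum model of acetonitrile at B3LYP-D3(BJ)/def2-SVP, in electronic energy, lowers the barrier, counted from the separated molecules, by 1.7 kcal/mol.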